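The bonds to be made and broken are read off this drawing: `C1COC([C:1](/[CH:2]=[CH:7]/COC[CH:8]=[CH2:6])=[CH2:5])O1>>C1COC([C:1]2=[CH:2][C@H:7]3COC[C@@H:8]3[CH2:6][CH2:5]2)O1`. The step drawn here, read from left to right, is an intramolecular Diels-Alder reaction.

Two bonds form, C7-C8 and C5-C6, both between carbons, and no atom pair comes fully apart. Of the drawn double bonds, C1-C5, C7-C2 and C8-C6 each drop to a single bond, and C2-C1 rises to a double bond. The reactant's backbone is one open chain. Its diene is the run C5, C1, C2, C7, with C5 as a methylene end. C1 carries a dioxolane ring, joined through the ring carbon that stands between the two oxygens. C2 and C7 each bear one hydrogen. From C7 a tether of methylene, ether oxygen and methylene leads to C8, which also bears one hydrogen and is double-bonded to the methylene end C6. The product has two rings sharing the new bond C7-C8. The six-membered carbon ring runs C1, C2, C7, C8, C6, C5. The five-membered ring holds C7, C8, the two tether methylenes and the oxygen. In the product the dioxolane ring sits on C1, a carbon of the ring double bond, while C7 and C8 are drawn as stereocentres.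

Each reaction energy is taken between the reactant and the product, each at its lowest located minimum; the comparison is of electronic energies in the gas phase; one set of geometries, optimised at B3LYP-D3(BJ)/def2-SVP, serves both levels. From B3LYP/def2-SVP to B3LYP-D3(BJ)/def2-SVP this step's reaction energy goes from -32.1 kcal/mol to -35.5 kcal/mol: the reaction energy shifts by -3.4 kcal/mol. Over 360 counted steps of this class, the median shift is -5.7 kcal/mol and eight of ten fall between -7.7 kcal/mol and -2.5 kcal/mol; among those counted, this step lies inside that span. For a further step of this class, the estimate of the reaction energy at B3LYP-D3(BJ)/def2-SVP is the value at B3LYP/def2-SVP less 5.7 kcal/mol, usually to within 3.2 kcal/mol, as far as that span reaches from the median; such a margin covers the move from one level to the other and says nothing of the error left at the second. For this step the rule yields -32.1 kcal/mol less 5.7 kcal/mol, that is -37.8 kcal/mol; the value computed at B3LYP-D3(BJ)/def2-SVP is -35.5 kcal/mol, 2.3 kcal/mol away, inside the margin.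

How often such an estimate holds was counted on some computed cases of the class; for further cases it may hold less often.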